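How far along its path does the saddle point of this step lie, and does the step go with others of its kind?

Let us begin at the reactant end of the path, before any bond has started to change, and look at the drawing slowly: `c1ccc([N-:7][N+:9]#[CH:6])cc1.FC(F)(F)[C:8]#[N:2]>>FC(F)(F)[c:8]1[n:7](-c2ccccc2)[n:9][cH:6][n:2]1`. On the left stand two separate molecules. One is a chain of three heavy atoms, C6, N9 and N7. C6 carries one hydrogen and is joined to N9 by a triple bond. N9 bears the formal positive charge and is joined by a single bond to N7, which bears the formal negative charge. N7 also carries a phenyl ring. The other molecule is trifluoroacetonitrile, where C8 is joined to N2 by a triple bond.

The step drawn here, read from left to right, is a 1,3-dipolar cycloaddition of a nitrile imine to a nitrile.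

Now take the reacting atoms one at a time and see what each bears. C6, at one end of the nitrile imine, bears its hydrogen. N7, at the other end, bears the phenyl ring. N9, in the middle, bears no group of its own. On the nitrile, C8 bears a trifluoromethyl group, and N2 is a bare terminal nitrogen with no group on it.

Two bonds form, and none breaks. C6-N2 joins the hydrogen-bearing carbon to the nitrile's nitrogen. N7-C8 joins the phenyl-bearing nitrogen to the carbon that holds the trifluoromethyl group. C8 and N2 are already joined to each other, and N7 and C6 are both joined to N9, so a ring closes. C6-N9 and N2-C8 are drawn triple on the left, and on the right each is a bond of that ring, with its two atoms still joined.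

The product is `FC(F)(F)[c:8]1[n:2][cH:6][n:9][n:7]1-c1ccccc1`, a triazole: a five-membered ring of three nitrogens and two carbons, drawn with no formal charges. Going round it, C8 is bonded to N7, N7 to N9, N9 to C6, C6 to N2, and N2 back to C8. The phenyl ring stays on N7, the trifluoromethyl group on C8 and the hydrogen on C6.

How far a bond has come means the share that it has made of its change in Wiberg bond order between the path's two ends; energies are electronic, at B3LYP-D3(BJ)/def2-SVP, in the gas phase, counted from the complex of the two partners. 7.7 kcal/mol up to the saddle point, -79.7 kcal/mol from end to end of the path. The saddle point has C6-N2 at 2.20 Å (bond order 0.24) and N7-C8 at 2.25 Å (bond order 0.22). At the saddle point the two forming bonds have come 17% of their way on the mean; its class, 63 steps computed alike, has a median of 17%, with eight of ten from 16% to 18%: this step lies at that median. Up to a reaction energy of -79.2 kcal/mol, their median, these steps make up the more downhill half, with saddle points at a median of 17%; the other half at 17%: within a point of each other: in this class the two halves do not part; this step is of the more downhill half. Three classes, computed alike and ordered by their median reaction energies, each with that median and, behind it, the median of how far the bonds have come at its saddle points: this step's class, 63 steps: -79.2 kcal/mol, 17%; a [2+2] cycloaddition of two ketenes to a 4-alkylidene beta-lactone (the diketene type), 119 steps: -30.8 kcal/mol, 33%; an electrocyclic ring opening of a cyclobutenone to a vinylketene, 709 steps: -1.0 kcal/mol, 59%. A next step of this step's class has one point to allow for around the class's median: eight of ten or more of its steps keep within that.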